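`CC(C)[N+:6]([BH3-:4])=[C:2](C)C>>CC(C)[N:6]([BH2:4])[CH:2](C)C`

`CC(C)(C)[N+:6]([BH3-:4])=[C:2](C)C>>CC(C)(C)[N:6]([BH2:4])[CH:2](C)C`

Each of the two reactions drawn here, read from left to right, is a hydride shift from boron to carbon in the Lewis adduct of a borane and an imine.

Both the isopropyl member and the tert-butyl member share one reacting core: B4 bears three hydrogens, H4 among them, and is bonded to N6, and N6 is double-bonded to C2, which carries two methyl groups. N6 has the formal positive charge and B4 the formal negative one. In both members, one bond forms and one breaks: H4-C2 forms and B4-H4 breaks. C2-N6 drops to a single bond. The one group that is changed stands on N6: an isopropyl group in the isopropyl member, a tert-butyl group in the tert-butyl member. N6 is directly bonded to B4 and to C2, which places the group next to both atoms that exchange H4. The products are uncharged aminoboranes with two hydrogens on B4. C2, now bearing the former H4, is the central carbon of an isopropyl group on N6: the isopropyl member's product has two isopropyl groups on N6, and the tert-butyl member's product has one isopropyl and one tert-butyl group there.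

Both kinds of energy are asked on one set of geometries, optimised at B3LYP-D3(BJ)/def2-SVP, with the harmonic frequencies from there; for either member a barrier is the height above the reactant at its lowest located minimum; the level and the medium stay the same throughout: B3LYP-D3(BJ)/def2-SVP, in the gas phase; at 1.0 kcal/mol or less a gap counts as too close to call; the zero-point-corrected energy is the electronic energy plus the zero-point energy of the harmonic vibrations.

In electronic energy the calculation gives 27.0 kcal/mol for the isopropyl member and 21.2 kcal/mol for the tert-butyl member; between the two lies a gap of 5.8 kcal/mol, the tert-butyl member being the lower.

The isopropyl member comes to a barrier of 25.7 kcal/mol in the zero-point-corrected energy, the tert-butyl member to one of 19.2 kcal/mol; the tert-butyl member's is the lower by 6.5 kcal/mol.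

From electronic energy to the zero-point-corrected energy the isopropyl member's barrier moves by -1.3 kcal/mol and the tert-butyl member's by -2.0 kcal/mol; taken as the tert-butyl member's barrier less the isopropyl member's, the gap is -5.8 kcal/mol in electronic energy and -6.5 kcal/mol in the zero-point-corrected energy, a move of 0.7 kcal/mol.

Across 115 counted pairs of 80 reactions in this class, a gap moves by 0.3 kcal/mol in the median where a barrier moves by 1.3 kcal/mol (sizes alone), and by 0.4 kcal/mol or less in eight pairs of ten; where the gap is called in electronic energy, in 75 pairs, the order holds in the zero-point-corrected energy in 72, turns in none and is too close to call in 3; this pair is among those counted.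

As for a further pair of this class, the gap in electronic energy carries over to the zero-point-corrected energy as it is, within 0.4 kcal/mol in eight cases of ten; a barrier by itself moves by 1.3 kcal/mol in the median, at least twice as far as a gap (0.3 kcal/mol); how true the harmonic treatment is lies outside these numbers.

This pair's gap moves by 0.7 kcal/mol, beyond the 0.4 kcal/mol that eight of ten keep; the pair's order holds: the tert-butyl member has the lower barrier in electronic energy and in the zero-point-corrected energy.

How often such an estimate holds was counted on some computed cases of the class; for further cases it may hold less often.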